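`N#C[C@@H:3]([CH3:7])[CH2:4][OH:6]`

What has to be made and what has to be broken among H7-H6, C7-H7, C3-C4 and O6-H6 in `N#C[C@@H:3]([CH3:7])[CH2:4][OH:6]>>N#C[CH:3]=[CH2:7].[O:6]=[CH2:4].[H][H]`? A hydrogen-hydrogen bond forms, a carbon-carbon bond breaks, a carbon-hydrogen bond breaks, a hydrogen-oxygen bond breaks, a carbon-carbon single bond becomes a double bond and a carbon-oxygen single bond becomes a double bond: this step and the other members of its class, steps that start from one molecule, taken from two public data sets and computed anew, share this pattern of bonds. For the class it counts which bonds change and which of them share an atom, nothing else in the molecule; no member has more than 8 non-hydrogen atoms.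

What does the reactant bring to these bonds? The single molecule `[CH3:7][C@H:3](C#N)[CH2:4][OH:6]` is an open-chain nitrile that also carries a hydroxyl group. C3 is its stereocentre and bears four different substituents: the cyano group, one hydrogen, the methyl carbon C7 and the methylene carbon C4. H7 is one of the three hydrogens on C7. O6 is the hydroxyl oxygen on C4, and it bears H6.

Which bonds are lost and which is made? C7-H7 breaks, taking one hydrogen from the methyl group. O6-H6 breaks, taking the hydroxyl hydrogen from the oxygen. C3-C4 breaks, which separates the stereocentre from the carbon that bears the oxygen. H7-H6 forms between the two hydrogens set free.

What is new in the products? Three molecules stand on the right. In `[CH2:7]=[CH:3]C#N`, acrylonitrile, C7-C3 rises to a double bond; C7 is now a methylene end and C3 is no longer a stereocentre. In `[CH2:4]=[O:6]`, formaldehyde, C4-O6 rises to a double bond, and O6 bears no hydrogen. The third molecule, `[H][H]`, is dihydrogen.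

One level throughout, B3LYP-D3(BJ)/def2-SVP, gas phase, geometries and harmonic frequencies included; in this class one molecule passes through the saddle point; each barrier is taken from the minimum at the reactant end of the path. A barrier with zero-point energy is the electronic barrier plus the change in the energy that vibrations retain at absolute zero. The electronic barrier of this step, 80.6 kcal/mol, becomes 73.0 kcal/mol with zero-point energy: the correction amounts to -7.6 kcal/mol. Over 41 counted steps of the class: a median correction of -7.3 kcal/mol, -8.4 kcal/mol to -6.2 kcal/mol for four in five; this step's correction lies inside that range. With only the electronic barrier of a further step in hand: take off 7.3 kcal/mol, keep 1.1 kcal/mol as margin; at least four of five counted steps lay inside. On this step the rule predicts 73.3 kcal/mol, the calculation finds 73.0 kcal/mol, 0.3 kcal/mol away, inside the margin. On the same geometries the more reliable ωB97M-V/def2-TZVP gives this step an electronic barrier of 90.8 kcal/mol.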